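Student: In `CC(=O)/[CH:6]=[N+:2](\C)[CH2-:8].FC(F)(F)[CH:5]=[CH2:7]>>CC(=O)[C@@H:6]1[N:2](C)[CH2:8][C@@H:5](C(F)(F)F)[CH2:7]1`, which bonds have to be made and broken, and how is the reaction energy corrected from one kind of energy to the other?

Tutor: C6-C7 and C8-C5 are the two bonds to make, and both are new carbon-carbon bonds joining the two molecules. The step drawn here, read from left to right, is a 1,3-dipolar cycloaddition of an azomethine ylide to an alkene. C7-C5 drops to a single bond, and the carbon-nitrogen double bond on the left side is drawn single on the product side. No bond breaks outright in the drawing. The left side holds two molecules. One is the ylide `[CH2-:8]/[N+:2](C)=[CH:6]/C(C)=O`. In it, N2 bears the formal positive charge and C8, a methylene end, bears the formal negative charge. C6 carries an acetyl group and one hydrogen. The other molecule is the alkene `[CH2:7]=[CH:5]C(F)(F)F`, with a trifluoromethyl group and one hydrogen on C5, while C7 is a methylene end. The right side holds one neutral molecule, `CC(=O)[C@H:6]1[CH2:7][C@H:5](C(F)(F)F)[CH2:8][N:2]1C`, with a five-membered ring containing one nitrogen atom. The new bonds pair the acetyl-bearing C6 with the methylene end C7, and the methylene end C8 with the trifluoromethyl-bearing C5. C6 and C5 are stereocentres in the product, each drawn with a defined configuration.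

Both reaction energies are differences between the separate, relaxed molecules of the two sides, product side less reactant side; the class is one in which two molecules become one; the level is B3LYP-D3(BJ)/def2-SVP in the gas phase, for geometries and harmonic frequencies too; 298.15 K, every species an ideal gas at 1 atm. This step's reaction energy: -53.9 kcal/mol in electronic energy, -35.2 kcal/mol in free energy; the correction is +18.7 kcal/mol. Two molecules end as one, so free motion has turned into vibration: the entropy term alone comes to +14.9 kcal/mol; the remaining +3.8 kcal/mol of the correction comes from zero-point energy and thermal enthalpy. Over all 22,021 computed steps in which two molecules become one, whatever their class, none larger than 28 non-hydrogen atoms, the median correction is +18.1 kcal/mol, four in five from +16.1 kcal/mol to +19.7 kcal/mol; without a class to go by, the estimate is the electronic reaction energy plus 18.1 kcal/mol, give or take 2.0 kcal/mol. The margin is too narrow for some kinds of joining, though, whose correction is only about 15 kcal/mol. The 449 steps counted for this class have their median correction at +18.7 kcal/mol, and four in five of the corrections lie between +17.6 kcal/mol and +19.7 kcal/mol; this step lies inside that range. The reaction energy in free energy of a further step of this class is estimated by its electronic reaction energy plus 18.7 kcal/mol, the margin being 1.1 kcal/mol (how far that range reaches from its median); what the margin covers is the correction's spread, not the error of a reaction energy. For this step the coarser estimate is -35.8 kcal/mol, the computed value -35.2 kcal/mol: 0.6 kcal/mol away, inside the coarser rule's margin of 2.0 kcal/mol. With the class's median, -53.9 kcal/mol plus 18.7 kcal/mol, the estimate for this step, -35.2 kcal/mol, meets the computed value to the tenth; of the two the class's rule lands nearer.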